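`CC(C)(C)C(=O)[N:1]=[S@@:8](C)[CH2:4][CH:2]=[CH2:3]`

Note to self on this one. N1 carries a carbonyl group with a tert-butyl group on it, and N1 is drawn double to S8. S8 also holds a methyl group and a three-carbon chain: C4 is the methylene on sulfur, C2 is the next carbon, and C3 is the terminal methylene, with C3-C2 drawn double.

The step as drawn: `CC(C)(C)C(=O)[N:1]=[S@@:8](C)[CH2:4][CH:2]=[CH2:3]>>CC(C)(C)C(=O)[N:1]([CH2:3][CH:2]=[CH2:4])[S:8]C`

Reading across the arrow, C3-N1 forms and C4-S8 breaks. C3-C2 and N1-S8 each drop to a single bond and C2-C4 rises to a double bond. The chain now hangs on N1 through C3, and C4 ends up as the terminal methylene. The methyl group stays on S8, and the carbonyl group stays on N1.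

As drawn, from left to right, this step is a [2,3] rearrangement of an allyl sulfilimine to an N-allyl sulfenamide.

The saddle point and the minima on both sides were optimised at B3LYP-D3(BJ)/def2-SVP, and the other two levels are single points on those geometries. Open questions for later me: what does going to each of those levels do to the barrier, and how high is the barrier at each one?

Unless something else is named, an energy here is an electronic energy at B3LYP-D3(BJ)/def2-SVP in the gas phase, and a barrier is counted from the reactant at its lowest located minimum.

Take the single points in turn, shifts before barriers. Going from B3LYP-D3(BJ)/def2-SVP to B3LYP/6-31G(d)//B3LYP-D3(BJ)/def2-SVP, in electronic energy in the gas phase, raises the barrier, counted from the reactant at its lowest located minimum, by 1.9 kcal/mol. Now the second single point on the same geometries. Going from B3LYP-D3(BJ)/def2-SVP to PBE0-D3(BJ)/def2-SVP//B3LYP-D3(BJ)/def2-SVP, in electronic energy in the gas phase, raises the barrier, counted from the reactant at its lowest located minimum, by 3.5 kcal/mol.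

How high is the saddle point, then? The calculation finds a barrier of 16.8 kcal/mol in electronic energy above the reactant at its lowest located minimum at B3LYP-D3(BJ)/def2-SVP in the gas phase. The first single point yields a barrier of 18.7 kcal/mol in electronic energy above the reactant at its lowest located minimum at B3LYP/6-31G(d)//B3LYP-D3(BJ)/def2-SVP in the gas phase. The second single point comes out at a barrier of 20.3 kcal/mol in electronic energy above the reactant at its lowest located minimum at PBE0-D3(BJ)/def2-SVP//B3LYP-D3(BJ)/def2-SVP in the gas phase.

Now the two ends of the step, sulfilimine against sulfenamide. The geometry's own level returns a -22.2 kcal/mol reaction energy in electronic energy between the separate, relaxed molecules of the two sides at B3LYP-D3(BJ)/def2-SVP in the gas phase. For the first single point, the step comes with a -20.0 kcal/mol reaction energy in electronic energy between the separate, relaxed molecules of the two sides at B3LYP/6-31G(d)//B3LYP-D3(BJ)/def2-SVP in the gas phase. The second single point gives a -22.3 kcal/mol reaction energy in electronic energy between the separate, relaxed molecules of the two sides at PBE0-D3(BJ)/def2-SVP//B3LYP-D3(BJ)/def2-SVP in the gas phase. Outside that comparison, ωB97M-V/def2-TZVP, which benchmarks usually find more accurate, gives this step a barrier of 27.7 kcal/mol and a reaction energy of -15.4 kcal/mol on the same geometries.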